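`CCC[C:3](=[O:9])[C:7]1=[C:1]([CH3:4])CCC1>>CCC/[C:3]([OH:9])=[C:7]1\CCC[C:1]1=[CH2:4]`

`Fc1cccc([C:3]([C:7]2=[C:1]([CH3:4])CCC2)=[O:9])c1>>Fc1cccc(/[C:3](=[C:7]2\CCC[C:1]2=[CH2:4])[OH:9])c1`

Each of the two reactions drawn here, read from left to right, is a [1,5] sigmatropic shift of hydrogen from a methyl group, cis to the carbonyl group, to the oxygen of an enone or enal, giving a dienol.

Both the propyl member and the 3-fluorophenyl member start from a ketone on the same carbon frame. Each reactant carries a five-membered carbocycle with one double bond in the ring. That double bond is C1-C7. C7 bears the carbonyl carbon C3, whose oxygen is O9, and C1 bears the methyl carbon C4, which holds the transferred hydrogen H4. The chain O9, C3, C7, C1, C4 links the oxygen to the methyl carbon. In both reactions the H4-O9 bond forms and the H4-C4 bond breaks. C4-C1 rises to a double bond, C1-C7 drops to a single bond, C7-C3 rises to a double bond, and C3-O9 drops to a single bond. The three remaining ring carbons keep their bonds. The one group that is changed stands on C3: a propyl chain in the propyl member, a 3-fluorophenyl ring in the 3-fluorophenyl member. C3 is thus a reacting atom whose bonds change order, and it keeps the same three neighbours. The bond from C3 to the changed group neither forms nor breaks. In the 3-fluorophenyl member the fluorine stands further off, meta to the ring carbon bonded to C3. Each product is a dienol: O9 is a hydroxyl oxygen on C3, C3 is double-bonded to the ring carbon C7, and C1 carries an exocyclic methylene group, C4.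

Both kinds of energy rest on the geometries computed at B3LYP-D3(BJ)/def2-SVP, and the harmonic frequencies are computed there too; the level and the medium stay the same throughout: B3LYP-D3(BJ)/def2-SVP, in the gas phase; both members' barriers are counted from the reactant at its lowest located minimum; no lower barrier is named where the two lie within 1.0 kcal/mol; to get the zero-point-corrected energy, the harmonic vibrations' zero-point energy is added to the electronic energy. The propyl member comes to a barrier of 30.5 kcal/mol in electronic energy, the 3-fluorophenyl member to one of 28.1 kcal/mol: the 3-fluorophenyl member has the lower barrier, by 2.4 kcal/mol. The barriers in the zero-point-corrected energy are 27.9 kcal/mol for the propyl member and 25.3 kcal/mol for the 3-fluorophenyl member; between the two lies a gap of 2.6 kcal/mol, the 3-fluorophenyl member being the lower. From electronic energy to the zero-point-corrected energy the propyl member's barrier moves by -2.6 kcal/mol and the 3-fluorophenyl member's by -2.8 kcal/mol; the gap between the two, counted as the 3-fluorophenyl member's barrier less the propyl member's, changes from -2.4 kcal/mol to -2.6 kcal/mol, by 0.2 kcal/mol. With 148 pairs of 120 reactions of this class counted, the sizes of the moves have these medians: 2.6 kcal/mol for a barrier, 0.1 kcal/mol for a gap; for eight of ten gaps the move is 0.1 kcal/mol or less; taken over the 54 pairs whose gap is called in electronic energy: the same order in the zero-point-corrected energy in 51, the other order in none, too close to call in 3; this pair is among those counted. With a further pair of the class in view, the gap in electronic energy carries over to the zero-point-corrected energy as it is, within 0.1 kcal/mol in eight cases of ten; the barriers themselves move at least twice as far: 2.6 kcal/mol in the median against 0.1 kcal/mol; these numbers leave aside how near the harmonic treatment comes to the truth. With 0.2 kcal/mol, the move of this pair's gap lies beyond the allowance of 0.1 kcal/mol; and the order stands: the lower barrier is the 3-fluorophenyl member's in electronic energy and in the zero-point-corrected energy.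

How often such an estimate holds was counted on some computed cases of the class; for further cases it may hold less often.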